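The forecaster thought of the two molecules as a pair mismatched in polarity. The step as drawn is `Fc1cccc([N:2]=[N+:7]=[N-:8])c1.CCO[C:4](C)=[CH2:3]>>CCO[C@@:4]1(C)[N:2](c2cccc(F)c2)[N:7]=[N:8][CH2:3]1`. The step drawn here, read from left to right, is a 1,3-dipolar cycloaddition of an azide to an alkene. Partner A is `[N-:8]=[N+:7]=[N:2]c1cccc(F)c1`, which bears N2, N7 and N8, and partner B is `[CH2:3]=[C:4](C)OCC`, which bears C3 and C4.

What can be read off the drawing? The azide is a chain of three nitrogens: N2 carries the aryl ring with its fluorine, N7 stands in the middle, and N8 is the terminal atom. In the alkene, C3 is the methylene end, while C4 carries a methyl group and an ethoxy group. Two bonds form, N2-C4 and N8-C3, and a ring of five atoms closes. N2-N7 drops to a single bond. C4-C3 drops to a single bond as well. In the product, N7 and N8 are joined by a double bond, and C4 bears no hydrogen.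

How long should the two new bonds be at the saddle point? The forecaster reasoned that the ethoxy group would polarise the double bond strongly. It expected N8 and the methylene carbon C3 to make the natural contact, and it expected N8-C3 to be short at the saddle point. The forecaster reasoned that N2-C4 would still be long, since C4 would have to take on a new bond beside its methyl and ethoxy groups and oxygen would stabilise the positive charge developing there.

How high should the climb be? The forecaster judged that the addition would be reasonably facile but not fast. It reasoned that the meta fluorine would pull electron density from the azide and would trim the barrier somewhat.

Where on the path should the transition state lie? The forecaster concluded that it would lie early, since both new bonds should still be far from their final lengths. The azide should also be only mildly bent there.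

Now the calculation. It locates a saddle point with a single imaginary frequency of 320i cm-1. The reacting atoms there form a ring of five atoms. How long are the two new bonds at this point? At the methylene end the optimised structure has N8-C3 at 2.03 Å at the transition state. The forecast of 2.12 Å for N8-C3 proved 0.09 Å too long, which counts as a hit. At C4 the same structure has N2-C4 at 2.32 Å. The forecast of 2.55 Å for N2-C4 proved 0.23 Å too long. The closed ring carries N8-C3 at 1.47 Å at the product end of the path and N2-C4 at 1.47 Å.

How far have the bonds come at the saddle point? Bond orders are Wiberg bond orders in the IAO basis and charges are IAO charges, at B3LYP-D3(BJ)/def2-SVP. The new contacts carry a bond order of 0.44 for N8-C3 at the transition state and a bond order of 0.21 for N2-C4. The neighbouring bonds carry a bond order of 1.37 for N2-N7, a bond order of 1.42 for C4-C3 and a bond order of 2.02 for N8-N7. Counted as progress, N8-C3 stands at 44% of its change in bond order, and N2-C4 stands at 22% of its change in bond order. On average the two forming bonds stand at 33% of their change in bond order. The blind forecast that the transition state would be early holds: the saddle point is early.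

What does it cost to reach this geometry? What follows is electronic energy at M06-2X/def2-TZVP on geometries from B3LYP-D3(BJ)/def2-SVP in the gas phase, with each barrier counted from the separated molecules, wherever nothing else is named. The first item is the price of deforming each molecule: the electronic distortion energy of partner A at B3LYP-D3(BJ)/def2-SVP in the gas phase, 25.4 kcal/mol, is larger than that of partner B, 8.6 kcal/mol. Against this stands an electronic interaction energy of -22.7 kcal/mol between the two distorted partners at the transition state at B3LYP-D3(BJ)/def2-SVP in the gas phase. The 25.4 kcal/mol of electronic energy to distort partner A, the 8.6 kcal/mol of electronic energy to distort partner B and the electronic interaction energy of -22.7 kcal/mol between them add up to the barrier of 11.3 kcal/mol in electronic energy above the separated molecules at B3LYP-D3(BJ)/def2-SVP in the gas phase.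

What is the balance of the whole step? The two ends of the step are set apart by a reaction energy of -26.9 kcal/mol in electronic energy between the separate, relaxed molecules of the two sides at M06-2X/def2-TZVP//B3LYP-D3(BJ)/def2-SVP in the gas phase.

And how high is the barrier? Level after level on the same structures (the saddle point and the minima on both sides, from B3LYP-D3(BJ)/def2-SVP), the barrier in electronic energy above the separated molecules in the gas phase reads 11.3 kcal/mol at B3LYP-D3(BJ)/def2-SVP, 15.7 kcal/mol at B3LYP-D3(BJ)/def2-TZVP, 15.6 kcal/mol at M06-2X/6-31G(d), 15.6 kcal/mol at ωB97X-D/def2-SVP and 21.8 kcal/mol at M06-2X/def2-TZVP. The blind forecast of 16.5 kcal/mol for the barrier in electronic energy above the separated molecules at M06-2X/def2-TZVP//B3LYP-D3(BJ)/def2-SVP in the gas phase proved 5.3 kcal/mol too low.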